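`[CH:3]#[CH:7].FC(F)[S:1][OH:8]`

Bonds to make: C3-H8 and C7-S1; bond to break: O8-H8; all of it in `[CH:3]#[CH:7].FC(F)[S:1][OH:8]>>FC(F)[S@@:1]([CH:7]=[CH2:3])=[O:8]`. As drawn, from left to right, this step is a syn addition of a sulfenic acid to an alkyne over five centres, giving the vinyl sulfoxide. `[CH:3]#[CH:7]` is plain ethyne: C3 and C7 are joined by a triple bond, with one hydrogen on each carbon and no substituent at either end. `[OH:8][S:1]C(F)F` is the sulfenic acid: S1 carries a difluoromethyl group and O8, and O8 carries H8. H8 passes from O8 to C3, and C3 then carries two hydrogens, a methylene end. S1 attaches to C7. C3-C7 is drawn as a double bond in `[CH2:3]=[CH:7][S@@:1](=[O:8])C(F)F`, a vinyl group on S1. The sulfur-oxygen bond, drawn single in the acid, is drawn double there, and S1, bearing O8, the difluoromethyl group and C7, is drawn as a stereocentre. Every structure stays as optimised in the gas phase; a solvent model changes the energy alone; every barrier is taken from the separated molecules; every barrier here is an electronic energy at B3LYP-D3(BJ)/def2-SVP. For this step the calculation gives a barrier of 9.6 kcal/mol in the gas phase and of 11.6 kcal/mol in a conductor-like polarizable continuum model of toluene; that makes a shift of +2.0 kcal/mol. Among the steps counted for the class, 338 in all, the median of the shifts is +1.8 kcal/mol, and +1.4 kcal/mol to +2.1 kcal/mol is the span of eight in ten; this step belongs to those counted and lies within that span. Where a further step of this class comes in, add 1.8 kcal/mol to the value in the gas phase, and the result estimates that step's barrier in the conductor-like model of toluene, plus or minus 0.4 kcal/mol (so far does the span reach from its median); the margin tells how well the one medium's barrier can stand in for the other's, nothing on the continuum model's accuracy. Taking this step as the case, 9.6 kcal/mol plus 1.8 kcal/mol is 11.4 kcal/mol; in the conductor-like model of toluene the calculation finds 11.6 kcal/mol; the gap, 0.2 kcal/mol, lies inside the margin; with nothing added the gap would be 2.0 kcal/mol.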